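I start with the step as drawn: `C(O[C@@H](c1cccnc1Cl)c1sccc1)C#Cc1ccccc1[C@@]([NH+:8]1CCCC1)([O-:6])OCC(F)(F)F.c1c[c:3]([nH:7]cc1)=[O:10]>>c1c([C@@H](OCC#Cc2ccccc2[C@@]([N:8]2CCCC2)([OH:6])OCC(F)(F)F)c2cccnc2Cl)scc1.c1c[n:7][c:3]([OH:10])cc1`.

The forecaster thought of the pyridone as a shuttle for two protons. I read the drawing myself next. O6 carries a negative charge and N8 a positive one, and both sit on the same carbon. N8 bears H8. N7 of the pyridone bears H7, and O10 sits on C3. As drawn, O6-H7 and H8-O10 form. N8-H8 and N7-H7 break.

What happens here is a proton relay by way of 2-pyridone which converts a zwitterionic tetrahedral adduct into the neutral one.

Back to the forecaster and the height of the barrier. The forecaster reasoned that the charge-separated adduct would be very high in energy in the gas phase. It expected that removing the charge separation would release a great deal of energy. It thought this release would more than pay for the tautomer change, which it mistakenly took to be unfavourable; in the gas phase the free hydroxypyridine is slightly more stable than the pyridone. The forecaster concluded that the step should be strongly downhill. It reasoned that such a step should have an early transition state. The forecaster assumed that the trifluoroethoxy group would temper the basicity of O6 only somewhat. It judged that the ammonium would be a strong acid in the gas phase. The forecaster argued that the barrier should mainly reflect the reorganisation needed to move two protons through the ring. It thought the zero-point loss on the stretched bonds would reduce that barrier further in free energy. The forecaster guessed a figure for it.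

Then the lengths. The forecaster reasoned that the alkoxide would be the stronger partner, so H7 should go first. It expected this to leave the pyridone with pyridonate character. It thought O10 would then be a better base for H8. The forecaster expected N7-H7 to be clearly stretched at the transition state. It expected H8-O10 to be fairly long there. It guessed a length for each of these two bonds.

Now the calculation. The neural network potential OrbMol v2 gave the energies and structures. Numbers mean gas-phase free energy (298 K and 1 atm, low modes after Grimme), counted from the starting minimum; at the reactant end the molecules lie together as one complex.

I take the height now. The step has a barrier of 1.8 kcal/mol. The blind guess of 3.0 kcal/mol for the barrier proved 1.2 kcal/mol too high. A single arrangement and conformer of the partners was followed, and a lower one may exist.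

Next I turn to the pyridone nitrogen. The calculation returns N7-H7 measuring 1.05 Å at the start of the path and N7-H7 measuring 1.36 Å at the saddle point. The forecast of 1.30 Å for N7-H7 came out 0.06 Å too short.

I move to the other proton, the one on the positive nitrogen. Here N8-H8 at the saddle point, 1.11 Å, is shorter than N7-H7, 1.36 Å. For comparison, I note N8-H8 of length 1.04 Å at the reactant end of the path.

O6 comes next. I read O6-H7 measuring 1.14 Å at the transition state and O6-H7 measuring 0.99 Å at the product end of the path.

Lengths alone leave me short of a full picture, and I want the bond orders too. The Wiberg bond orders come from GFN2-xTB. The proton from the pyridone gives an O6-H7 bond order of 0.51 in the transition state and an N7-H7 bond order of 0.35. The proton from the positive nitrogen gives an N8-H8 bond order of 0.67 and an H8-O10 bond order of 0.22. In the pyridone ring I read an O10-C3 bond order of 1.38.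

Now the new bond at O10. The optimised product has H8-O10 at 1.01 Å at the product end. The saddle point has H8-O10 at 1.45 Å in the transition structure. The forecast of 1.35 Å for H8-O10 proved 0.10 Å too short. The potential approximates ωB97M-V in def2-TZVPD. A shift fitted to DFT on related steps lowered the energy of the saddle point by three tenths of a kcal/mol.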